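Question: for the cycloaddition `Cl[C:1]1=[CH:2]CC[CH:8]=[CH:7]1.O=C[CH:3]=[CH2:6]>>O=C[C@H:3]1[C@@H:2]2CC[C@@H:8]([CH:7]=[C:1]2Cl)[CH2:6]1`, how high is the barrier at each of five levels of theory, and by how much does each differ from the value at the geometry's own level?

Two new bonds have to be made, C2-C3 and C8-C6. The diene `Cl[C:1]1=[CH:2]CC[CH:8]=[CH:7]1` offers the ends C2 and C8 of its conjugated carbons C2, C1, C7 and C8, with the chlorine atom on C1. The partner `[CH2:6]=[CH:3]C=O` offers C3, which bears the aldehyde group, and the methylene end C6. As drawn, C2-C1 drops to a single bond, C7-C8 drops to a single bond and C3-C6 drops to a single bond, while C1-C7 rises to a double bond. No bond is broken outright. The product `O=C[C@@H:3]1[CH2:6][C@@H:8]2[CH:7]=[C:1](Cl)[C@H:2]1CC2` is bicyclic and keeps the chlorine atom on C1. At the saddle point the reacting atoms form a ring of six atoms, in the endo arrangement, with the partner s-cis.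

What does this step cost in energy, and what does each level say about the same stationary points? The convention comes before any value: barriers are counted from the separated molecules; unless something else is named they are given in electronic energy, in the gas phase, at B3LYP-D3(BJ)/def2-SVP. All structures were optimised at B3LYP-D3(BJ)/def2-SVP, and each further level is a single point on them.

For the heights, on the geometries optimised at B3LYP-D3(BJ)/def2-SVP, the saddle point's and those of the minima on both sides, the barrier in electronic energy above the separated molecules in the gas phase comes to 10.0 kcal/mol at B3LYP-D3(BJ)/def2-SVP, 14.9 kcal/mol at M06-2X/6-311+G(d,p), 13.2 kcal/mol at M06-2X/6-31G(d), 8.5 kcal/mol at PBE0-D3(BJ)/def2-SVP and 17.8 kcal/mol at ωB97X-D/6-311+G(d,p).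

What is released on closing the two bonds? At the geometry's own level the answer is a reaction energy in electronic energy between the separate, relaxed molecules of the two sides at B3LYP-D3(BJ)/def2-SVP in the gas phase that comes to -37.1 kcal/mol. With the hybrid of the same basis set comes a reaction energy in electronic energy between the separate, relaxed molecules of the two sides at PBE0-D3(BJ)/def2-SVP//B3LYP-D3(BJ)/def2-SVP in the gas phase that comes to -47.4 kcal/mol. The next level yields a reaction energy in electronic energy between the separate, relaxed molecules of the two sides at M06-2X/6-31G(d)//B3LYP-D3(BJ)/def2-SVP in the gas phase that comes to -41.9 kcal/mol. Its companion yields a reaction energy in electronic energy between the separate, relaxed molecules of the two sides at M06-2X/6-311+G(d,p)//B3LYP-D3(BJ)/def2-SVP in the gas phase that comes to -37.8 kcal/mol. The remaining level has a reaction energy in electronic energy between the separate, relaxed molecules of the two sides at ωB97X-D/6-311+G(d,p)//B3LYP-D3(BJ)/def2-SVP in the gas phase that comes to -38.3 kcal/mol.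

Now the differences in barrier against the geometry's own level, in that same order of levels. Going from B3LYP-D3(BJ)/def2-SVP to PBE0-D3(BJ)/def2-SVP//B3LYP-D3(BJ)/def2-SVP, in electronic energy in the gas phase, lowers the barrier, counted from the separated molecules, by 1.6 kcal/mol. Going from B3LYP-D3(BJ)/def2-SVP to M06-2X/6-31G(d)//B3LYP-D3(BJ)/def2-SVP, in electronic energy in the gas phase, raises the barrier, counted from the separated molecules, by 3.2 kcal/mol. Going from B3LYP-D3(BJ)/def2-SVP to M06-2X/6-311+G(d,p)//B3LYP-D3(BJ)/def2-SVP, in electronic energy in the gas phase, raises the barrier, counted from the separated molecules, by 4.8 kcal/mol. Going from B3LYP-D3(BJ)/def2-SVP to ωB97X-D/6-311+G(d,p)//B3LYP-D3(BJ)/def2-SVP, in electronic energy in the gas phase, raises the barrier, counted from the separated molecules, by 7.7 kcal/mol.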